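`O=[C:1]1[C@H:6]2[CH:10]=[CH:2][C@@:5](C(F)(F)F)([O:7]1)[C:3](C(F)(F)F)=[CH:11]2>>O=[C:1]=[O:7].FC(F)(F)[c:5]1[cH:2][cH:10][cH:6][cH:11][c:3]1C(F)(F)F`

`C[C@@:5]12[CH:2]=[CH:10][C@@H:6]([C:1](=O)[O:7]1)[CH:11]=[C:3]2C(F)(F)F>>C[c:5]1[cH:2][cH:10][cH:6][cH:11][c:3]1C(F)(F)F.O=[C:1]=[O:7]`

Read from left to right, both reactions drawn here are of one class: each is a retro-Diels-Alder loss of carbon dioxide from the bicyclic adduct of a 2-pyrone and an alkyne.

The two structures differ at one position: C5 bears a trifluoromethyl group in the trifluoromethyl member and a methyl group in the methyl member. Everything else in the drawings is the same, except that the two bicyclic skeletons are drawn with opposite handedness, which has no effect on the barriers. Each reactant is a bicyclic lactone with two bridgeheads joined by three bridges of two atoms each. The bridgeheads are C5 and C6, and C6 carries one hydrogen. One bridge is the ester link, with C1 bonded to C6 and O7 bonded to C5. The other two bridges are the double bonds C10-C2 and C11-C3, and C3 carries a trifluoromethyl group in both members. Two bonds break in both reactions, C6-C1 and C5-O7, and no bond forms. The changed group stands directly on C5, an atom of a breaking bond. O7-C1 rises to a double bond, and this unit leaves with the carbonyl oxygen on C1 as carbon dioxide. The carbons C2, C3, C5, C6, C10 and C11 remain as a benzene ring. Within it, C6-C10, C6-C11, C2-C5 and C5-C3 gain double-bond character, and C10-C2 and C11-C3 become ring bonds of the benzene. The benzene product of the trifluoromethyl member carries trifluoromethyl groups on the neighbouring carbons C5 and C3; that of the methyl member carries the methyl group on C5 and the trifluoromethyl group on C3.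

The geometries come from B3LYP-D3(BJ)/def2-SVP for both kinds of energy, the harmonic frequencies from the same level; both members' barriers are counted from the reactant at its lowest located minimum; every barrier below is computed at B3LYP-D3(BJ)/def2-SVP in the gas phase; at 1.0 kcal/mol or less a gap counts as too close to call; the free energies are for 298.15 K, each molecule taken as an ideal gas at 1 atm.

In electronic energy the barrier is 15.8 kcal/mol for the trifluoromethyl member and 12.5 kcal/mol for the methyl member; between the two lies a gap of 3.3 kcal/mol, the methyl member being the lower.

The trifluoromethyl member's barrier stands at 14.1 kcal/mol and the methyl member's at 10.4 kcal/mol in free energy; the gap is 3.7 kcal/mol, and the lower barrier is the methyl member's.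

Between electronic energy and free energy the two barriers move by -1.7 kcal/mol (the trifluoromethyl member) and -2.1 kcal/mol (the methyl member); the gap between the two, counted as the methyl member's barrier less the trifluoromethyl member's, changes from -3.3 kcal/mol to -3.7 kcal/mol, by 0.4 kcal/mol.

For the 329 pairs counted in this class, which 247 reactions make up, the median size of a barrier's move is 1.9 kcal/mol, that of a gap's move 0.2 kcal/mol; 0.4 kcal/mol or less is the move of eight gaps in ten; of the 129 pairs with a called gap in electronic energy the order is the same in free energy for 103, the other way round for none and too close to call for 26; the class's count takes in this pair too.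

For a further pair of this class, the gap in electronic energy carries over to free energy as it is, within 0.4 kcal/mol in eight cases of ten; against a gap's 0.2 kcal/mol, a barrier's own median move is 1.9 kcal/mol: twice as much or more; these numbers leave aside how near the harmonic treatment comes to the truth.

Here the gap moves by 0.4 kcal/mol, which is within the allowance of 0.4 kcal/mol; the order of the two holds, with the methyl member the lower in electronic energy as in free energy.

How often such an estimate holds was counted on some computed cases of the class; for further cases it may hold less often.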